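`Fc1cc(F)cc(/[CH:4]=[CH:8]\[CH2:6][O:1][C:5]#[N:9])c1>>Fc1cc(F)cc([C@@H:4]([N:9]=[C:5]=[O:1])[CH:8]=[CH2:6])c1`

`C1CCC(/[CH:4]=[CH:8]\[CH2:6][O:1][C:5]#[N:9])C1>>C1CCC([C@@H:4]([N:9]=[C:5]=[O:1])[CH:8]=[CH2:6])C1`

The two reactions shown share their class: either one, taken from left to right as drawn, is a [3,3]-sigmatropic rearrangement of an allylic cyanate or thiocyanate to an isocyanate or isothiocyanate.

The single change between the two structures is the group on C4: the 3,5-difluorophenyl member bears a 3,5-difluorophenyl ring there, the cyclopentyl member a cyclopentyl ring. On the left-hand side of each reaction stands an allylic cyanate: C4 is joined by a cis double bond to C8, C8 to the methylene carbon C6, C6 to O1, and O1 to the cyano carbon C5, which holds N9 by a triple bond. On the right-hand side stands an isocyanate, in which N9 is bonded to C4 and C5 stands between N9 and O1. In both members the right-hand side has a new bond N9-C4, and O1-C6 is lost. C8-C4 drops to a single bond, and C6-C8 rises to a double bond, so C6 is a terminal methylene on the right-hand side. C5-O1 rises to a double bond, and N9-C5 is a double bond where the left-hand side has a triple one. The varied group is attached directly to C4 on each side, and so stands on an atom whose bonds change: on the left-hand side on an alkene carbon, on the right-hand side on a stereocentre that also bears N9 and C8. The other ring atoms of the group are further off.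

A difference of 1.0 kcal/mol or less is too close to call; above that, the lower reaction energy is the more negative or less positive one; what is compared throughout is the reaction energy at B3LYP-D3(BJ)/def2-SVP in the gas phase; structures are not part of the comparison: reactants and products are those of B3LYP-D3(BJ)/def2-SVP, and so are the harmonic frequencies; right-hand side less left-hand side, taken between the reactant and the product, each at its lowest located minimum: that is either member's reaction energy; a molecule's zero-point-corrected energy takes in, beside the electronic energy, the energy that its harmonic vibrations keep at absolute zero. In electronic energy, -28.0 kcal/mol is computed as the reaction energy of the 3,5-difluorophenyl member, -30.2 kcal/mol as that of the cyclopentyl member: a difference of 2.2 kcal/mol, and the cyclopentyl member lies lower. The 3,5-difluorophenyl member's reaction energy in the zero-point-corrected energy amounts to -28.3 kcal/mol, the cyclopentyl member's to -30.1 kcal/mol, so that the cyclopentyl member lies 1.8 kcal/mol lower. The cyclopentyl member's reaction energy less the 3,5-difluorophenyl member's equals the energy of an exchange on paper, in which the cyclopentyl member's reaction runs forwards and the 3,5-difluorophenyl member's backwards. The shifts from electronic energy to the zero-point-corrected energy are -0.3 kcal/mol (the 3,5-difluorophenyl member) and +0.1 kcal/mol (the cyclopentyl member); the difference was -2.2 kcal/mol and becomes -1.8 kcal/mol: a change of 0.4 kcal/mol. The count for this class covers 205 pairs built from 147 reactions: a pair's difference changes by a median of 0.2 kcal/mol, against 0.4 kcal/mol for a reaction energy alone, both as sizes; in eight pairs out of ten the change is 0.4 kcal/mol or less; for the 151 pairs that can be ranked in electronic energy, the ranking in the zero-point-corrected energy is the same in 148, reversed in none and too close to call in 3; this pair is part of that count. Given a further pair from this class, the difference in the zero-point-corrected energy can be put equal to the one in electronic energy, a rule that is off by 0.4 kcal/mol or less eight times out of ten; in 148 of the 151 ranked pairs the lower member stays the same; single reaction energies are shifted at least twice as much, 0.4 kcal/mol against 0.2 kcal/mol in the median; the counts compare one setting with the other and give no verdict on the harmonic treatment. Carried over unchanged, this pair's difference would be off by 0.4 kcal/mol, within the 0.4 kcal/mol allowed; the ranking is the same both times: the cyclopentyl member lies lower in electronic energy and in the zero-point-corrected energy.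

How often such an estimate holds was counted on some computed cases of the class; for further cases it may hold less often.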